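Straight off the drawing: the reactant `C[C:9]1=[C:5]([N+](=O)[O-])[C:2](=[O:3])[C:8](=[O:1])[N:7]1C` has a nitro group on C5, a methyl group on C9 and a methyl group on N7. Its ring has five atoms. The right-hand side holds two molecules, `C/[C:9]([C:5]([N+](=O)[O-])=[C:2]=[O:3])=[N:7]\C` and `[C-:8]#[O+:1]`. The step drawn here, read from left to right, is a loss of carbon monoxide from a pyrrole-2,3-dione to an imidoylketene.

The bond between C8 and C2 joins two neighbouring carbonyl carbons, with O1 on C8 and O3 on C2, and N7-C8 is the amide link of the ring. Two bonds break: N7-C8 and C8-C2. Both are ring bonds at C8, so C8 and O1 leave as carbon monoxide, where C8-O1 rises to a triple bond and the drawing puts a formal negative charge on C8 and a formal positive charge on O1. The ring opens, and the larger product is a chain running N7, C9, C5, C2. No bond on the right joins atoms that were apart on the left: what is new there is bond multiplicity between atoms already joined. N7-C9 rises to a double bond, which makes N7 an imine nitrogen. C5-C9 drops to a single bond. C2-C5 rises to a double bond, and C5, C2 and O3 make up the ketene unit, with the nitro group on its carbon C5.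

For both reaction energies the reactant side's energy is taken off the product side's: a difference between the separate, relaxed molecules of the two sides; throughout this class one molecule becomes two; the geometries, the harmonic frequencies and the energies all come from one level, B3LYP-D3(BJ)/def2-SVP in the gas phase; free energies are for ideal gases at 298.15 K, each species at 1 atm. For this step the calculation gives a reaction energy of 41.9 kcal/mol in electronic energy and of 26.0 kcal/mol in free energy: its correction is -15.9 kcal/mol. The entropy term alone comes to -12.8 kcal/mol: two molecules move and turn freely where one did, and what was vibration is now free motion; the remaining -3.1 kcal/mol of the correction comes from zero-point energy and thermal enthalpy. Over 8,144 computed steps of every class in which one molecule becomes two (up to 24 non-hydrogen atoms), the correction has a median of -15.1 kcal/mol, and four in five lie between -17.1 kcal/mol and -13.3 kcal/mol; for a similar step of a class not counted here: take 15.1 kcal/mol off its electronic reaction energy; margin 2.0 kcal/mol. That margin comes from the steps counted, most of which lose a small molecule, and does not hold for every class: many steps that split a molecule take off about 18 kcal/mol. In this class by itself 226 steps are counted: a median correction of -16.5 kcal/mol, with four in five from -17.0 kcal/mol to -15.8 kcal/mol; this step lies inside that range. The finer rule puts the reaction energy in free energy of a further step of the class at its electronic reaction energy less 16.5 kcal/mol, margin 0.7 kcal/mol (how far that range reaches from its median); it is the correction's spread that the margin measures: how accurate the reaction energy is at this level is another matter. On this step the coarser rule gives 26.8 kcal/mol against 26.0 kcal/mol computed: 0.8 kcal/mol apart, inside the coarser rule's margin of 2.0 kcal/mol. The class's rule on this step: 41.9 kcal/mol less 16.5 kcal/mol gives 25.4 kcal/mol, 0.6 kcal/mol from the computed 26.0 kcal/mol, inside the class's margin of 0.7 kcal/mol; of the two the class's rule lands nearer. B3LYP-D3(BJ)/def2-SVP puts this step's electronic reaction energy too high: on the same geometries ωB97M-V/def2-TZVP gives +31.8 kcal/mol.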